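What happens in this step, `O=[C:5]1C[C:6](O)=[C:2](O)C[O:4]1>>O=[C:5]1C[C@@:6]1(O)[C@:2]1(O)C[O:4]1`, and what is its barrier at two kinds of calculation?

This step is classed by the bonds that change in it: a carbon-carbon bond forms, a carbon-oxygen bond forms, a carbon-oxygen bond breaks and a carbon-carbon double bond becomes a single bond; the other members are steps that start from one molecule, taken from a public data set and computed anew, that share this pattern. In the steps of one class the same bonds change and the same ones share an atom; the members have at most 10 non-hydrogen atoms.

Start with what the drawing of the reactant gives you. It is a six-membered cyclic ester whose ring runs from C5 through a methylene to C6, on to C2, through a second methylene to O4, and back to C5. C5 is the carbonyl carbon of the ester group, and O4 is the ring oxygen of that group, bonded singly to C5. C6 and C2 are the two ends of the ring's carbon-carbon double bond, and each bears a hydroxyl group. C6 is joined to the methylene next to C5, and C2 to the methylene next to O4.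

Now the changes. C5-O4 breaks, which opens the ester link. C5-C6 forms, C2-O4 forms, and C2-C6 drops to a single bond. The four reacting atoms C5, C6, C2 and O4 form a ring of four atoms at the saddle point. The product has two new three-membered rings, linked through C2-C6. One holds C5, C6 and a methylene, with C5 now a ketone carbon. The other is an epoxide ring of C2, O4 and a methylene. C6 and C2 now each bear a hydroxyl group on a saturated carbon.

Barriers from the minimum at the reactant end of the path, in electronic energy, in the gas phase, on geometries optimised at B3LYP-D3(BJ)/def2-SVP. Between B3LYP/def2-SVP and B3LYP-D3(BJ)/def2-SVP this step's barrier moves by -0.3 kcal/mol: from 97.4 kcal/mol to 97.1 kcal/mol. For that change the class's median is -0.6 kcal/mol over 125 steps computed alike; eight of ten lie between -1.5 kcal/mol and +0.1 kcal/mol; this step lies inside that span. A median move of -0.6 kcal/mol is less than the scatter around it: the allowance counts for more than the median; what carries over to a next step computed alike is the barrier at B3LYP/def2-SVP plus the class's median, with an allowance of 0.9 kcal/mol, as an estimate of the barrier at B3LYP-D3(BJ)/def2-SVP: eight of ten or more of the counted steps lay inside. With nothing added this step's barriers at B3LYP/def2-SVP and at B3LYP-D3(BJ)/def2-SVP lie 0.3 kcal/mol apart; adding the median gives 96.8 kcal/mol and leaves 0.3 kcal/mol: within the allowance. This step is one of the 125 steps counted.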